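The question is which bonds change in the step `CS[C:9](=[S:6])[O:1][C@H:2](C#N)[CH3:5]>>CS[C:9]([SH:6])=[O:1].N#C[CH:2]=[CH2:5]`, and how high its barrier stands.

The ring of atoms in which the bonds change has six members at the saddle point: H5, C5, C2, O1, C9 and S6, with S6 reaching across to H5 to close it. As drawn, from left to right, this step is a Chugaev elimination.

The reactant is a xanthate, and its thiocarbonyl carbon C9 bears three groups. S6 stands on it by a double bond, O1 by a single bond, and the third group is a methylthio group, whose sulfur and methyl carbon carry no labels because neither takes part in the change. O1 links C9 to C2. C2 is a stereocentre and bears one hydrogen, a cyano group and the methyl carbon C5. C5 bears three hydrogens, and H5 is one of them.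

C5-H5 breaks and H5-S6 forms, which moves H5 from carbon to sulfur. C2-O1 breaks, and this parts the reactant into two molecules.

One of them is the alkene `[CH2:5]=[CH:2]C#N`. C5-C2 rises to a double bond, C2 now bears one hydrogen and the cyano group, C5 bears two hydrogens, and the stereocentre is gone. The other is `CS[C:9](=[O:1])[SH:6]`. O1-C9 rises to a double bond, C9-S6 drops to a single bond, and S6 now bears the former H5. The methylthio group stays on C9.

In this class one molecule passes through the saddle point; level, geometries and harmonic frequencies: B3LYP-D3(BJ)/def2-SVP, gas phase; both barriers count from the reactant at its lowest located minimum. Added here is the change in zero-point energy, the energy that a molecule's vibrations keep even at absolute zero. In electronic energy 35.1 kcal/mol, with zero-point energy 31.5 kcal/mol: this reaction's correction comes to -3.6 kcal/mol. Over 109 counted reactions of the class: a median of -4.5 kcal/mol, -5.2 kcal/mol to -3.6 kcal/mol for four in five. What to try on a further reaction of the class: take off 4.5 kcal/mol, allow a margin of 0.9 kcal/mol; at least four cases in five stayed inside that. Here: 30.6 kcal/mol with the median correction, 31.5 kcal/mol by the calculation: 0.9 kcal/mol apart, inside the margin.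

How often such an estimate holds was counted on some computed cases of the class; for further cases it may hold less often.

On the same geometries the more reliable ωB97M-V/def2-TZVP gives this step an electronic barrier of 44.0 kcal/mol.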